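Let us start with what stands on the board, `C[c:9]1[cH:10]cc[c:5]([O:1][CH2:7][CH:2]=[CH2:8])[cH:11]1>>C[C:9]1=[CH:10]C=C[C:5](=[O:1])[C@H:11]1[CH2:8][CH:2]=[CH2:7]`. O1 sits on ring carbon C5 and carries the allyl chain C7, C2, C8. Next to C5 in the ring is C11, which bears a hydrogen, and next to C11 is C9, which bears the methyl group. C11-C8 forms and O1-C7 breaks. C5-O1 rises to a double bond, C7-C2 rises to a double bond, and C2-C8 drops to a single bond. C11 ends with four single bonds, between the carbonyl carbon and the methyl-bearing carbon. The six reacting atoms close a ring at the transition state, and its shape is a boat.

What would we expect without a computer? The forecaster reasoned that a boat should cost extra energy against a chair. It also expected the allyl end to meet a harder approach at C11, since the methyl-bearing C9 is its neighbour. For the reaction energy, the forecaster argued that the ring's lost stabilization should be only partly repaid by the new carbonyl and the new carbon-carbon single bond, so the dienone should lie above the ether.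

Now we need a convention: unless something else is named, an energy here is an electronic energy at ωB97M-V/def2-TZVP on geometries from B3LYP-D3(BJ)/def2-SVP in the gas phase, and a barrier is counted from the reactant at its lowest located minimum. The calculation gives a barrier of 44.2 kcal/mol in electronic energy above the reactant at its lowest located minimum at ωB97M-V/def2-TZVP//B3LYP-D3(BJ)/def2-SVP in the gas phase. On the height, the blind forecast of 39.0 kcal/mol for the barrier in electronic energy above the reactant at its lowest located minimum at ωB97M-V/def2-TZVP//B3LYP-D3(BJ)/def2-SVP in the gas phase came out 5.2 kcal/mol too low. For the two ends, the calculation gives a reaction energy of 7.7 kcal/mol in electronic energy between the separate, relaxed molecules of the two sides at ωB97M-V/def2-TZVP//B3LYP-D3(BJ)/def2-SVP in the gas phase, and the blind forecast of 7.0 kcal/mol for the reaction energy in electronic energy between the separate, relaxed molecules of the two sides at ωB97M-V/def2-TZVP//B3LYP-D3(BJ)/def2-SVP in the gas phase came out 0.7 kcal/mol too low, which counts as a hit.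

We walk through the kinds of energy next. With vibrations at rest included, going from electronic energy to electronic energy with zero-point energy lowers the barrier by 1.6 kcal/mol. One rung on, going from electronic energy to enthalpy lowers the barrier by 1.9 kcal/mol. Then, going from electronic energy to free energy (harmonic, 1 atm) moves the barrier by 0.1 kcal/mol, which counts as about the same. Treating the soft vibrations differently, going from electronic energy to free energy (low modes after Grimme, 1 atm) moves the barrier by 1.0 kcal/mol, which counts as about the same. A standard state for dissolved species fixes the reference concentration at one mole per litre in place of a reference pressure. On that reference the calculation gives a barrier of 43.2 kcal/mol in free energy (low modes after Grimme, 1 M) above the reactant at its lowest located minimum at ωB97M-V/def2-TZVP//B3LYP-D3(BJ)/def2-SVP in the gas phase.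

There remains the question of where we start counting. For the same saddle point the calculation also gives a barrier of 43.6 kcal/mol in electronic energy above the minimum at the reactant end of the path at ωB97M-V/def2-TZVP//B3LYP-D3(BJ)/def2-SVP in the gas phase.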